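`[CH:9]([c:1]1nc2c(n1OCC=C)cc(OC)cc2)=[CH2:5].C[CH:7]C`

How high is the barrier when an isopropyl radical adds to this vinyl group, and how far apart are C5 and C7 in the transition state?

Let us begin with what the forecaster could see, and what not. It could see the drawn reaction and the bonds that change; it could see no number from the calculation. Here is the step as drawn: `[CH:9]([c:1]1nc2c(n1OCC=C)cc(OC)cc2)=[CH2:5].C[CH:7]C>>c1cc2c(cc1OC)n(OCC=C)[c:1]([CH:9][CH2:5][CH:7](C)C)n2`.

The step is an addition of a carbon radical at the methylene carbon of a vinyl arene.

Read the structures with care. C1 sits in a five-membered ring between two nitrogens, and one of these nitrogens bears the allyloxy group. C1 also carries the vinyl group, with C9 next to the ring and C5 at the methylene end. C7 is the radical centre of the isopropyl radical. C5-C7 is the new bond, and in the product C9-C5 becomes a single bond. The product carries its unpaired electron on C9.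

The forecaster reasoned that attack at C5 would put the new unpaired electron next to C1, where it could spread into the ring. It expected a clearly exothermic step, since a strong sigma bond would replace a pi bond. The forecaster thought the isopropyl radical nucleophilic and the vinyl group an acceptor. It expected that polar match to lower the barrier. For such an exothermic step it expected an early transition state, with the forming C5-C7 bond long. The forecaster reasoned that the binding of the two partners before reaction would add to the barrier, and that the free-energy correction would raise it further. It argued that soft modes between the partners should stiffen at the saddle point.

Now to what the calculation found.

Both geometries and energies were obtained with the neural network potential OrbMol v2. Counting starts at the complex of the two partners, with gas-phase free energy (low modes after Grimme, at 298 K and 1 atm).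

Look at the new bond in two structures. The product shows C5-C7 at 1.54 Å at the product end, and the saddle point shows C5-C7 at 2.39 Å at the saddle point. The forecast of 2.32 Å for C5-C7 ended up 0.07 Å too short.

The vinyl double bond comes next, and the calculated structures have C9-C5 at 1.33 Å at the path's start, a C9-C5 distance of 1.35 Å at the saddle point and a C9-C5 distance of 1.49 Å in the path's last minimum. For the bond joining the ring to C9, the same structures have C1-C9 at 1.46 Å at the path's reactant end, a C1-C9 distance of 1.45 Å in the transition structure and a C1-C9 distance of 1.38 Å at the product end of the path.

Now the energies. The step as a whole comes with a -26.1 kcal/mol reaction energy, between the minima at either end.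

And how high is the climb? The calculation yields a 7.2 kcal/mol barrier. The blind guess of 9.0 kcal/mol for the barrier turned out 1.8 kcal/mol too high. Just one starting conformer and arrangement of the partners was followed. The potential aims to copy ωB97M-V in def2-TZVPD.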